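On seeing `C[C:2](C)=[S+:3][O-:4].c1cncc([C:8]#[CH:9])c1>>C[C:2]1(C)[S:3][O:4][CH:9]=[C:8]1c1cccnc1`, the forecaster thought that the two methyl groups on C2 would get in the way of its contact with C8. The step drawn here, read from left to right, is a 1,3-dipolar cycloaddition of a sulfine (a thiocarbonyl oxide) to an alkyne. Partner A is `C[C:2](C)=[S+:3][O-:4]`, which bears C2, S3 and O4, and partner B is `[CH:9]#[C:8]c1cccnc1`, which bears C8 and C9. The pyridine ring is attached to C8, and C9 carries only a hydrogen. The new bonds C2-C8 and O4-C9 form a five-membered ring of C2, S3, O4, C9 and C8.

The forecaster reasoned that the pyridine ring on C8 would lower the empty orbital of the alkyne. It reasoned that C2-C8 should then be the contact that draws the partners in. The forecaster expected those methyl groups to keep that contact long. The forecaster judged that the small oxygen end should sit closer to C9 than C2 would sit to C8.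

The cost of the step came next in its thinking. The forecaster reasoned that a stiff triple bond and a moderately reactive sulfine would pair poorly. The methyl groups on C2 should add to the cost of bringing the partners together, and the forecaster thought the complex would give back hardly any of it. The forecaster guessed a free-energy barrier from these costs. It expected both new bonds to be partly made and the alkyne only starting to bend, and it concluded that the transition state would sit central on the path.

Now for the calculation, beginning with the course of the step: the path runs in one stage. A word on the energies: unless something else is named, an energy here is a free energy (low modes after Grimme, 1 M) at ωB97M-V/def2-TZVP on geometries from B3LYP-D3(BJ)/def2-SVP in the gas phase, and a barrier is counted from the complex of the two partners. Across the two molecules, filled orbital to empty orbital, the calculation has a gap of 4.9 eV from the HOMO of partner A to the LUMO of partner B at B3LYP-D3(BJ)/def2-SVP and a gap of 5.1 eV from the HOMO of partner B to the LUMO of partner A at B3LYP-D3(BJ)/def2-SVP.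

Start with the price of reaching the saddle point: the 13.9 kcal/mol of electronic energy to distort partner A, the 10.6 kcal/mol of electronic energy to distort partner B and the electronic interaction energy of -12.3 kcal/mol between them add up to the barrier of 12.2 kcal/mol in electronic energy above the separated molecules at B3LYP-D3(BJ)/def2-SVP in the gas phase. The electronic distortion energy of partner A at B3LYP-D3(BJ)/def2-SVP in the gas phase, 13.9 kcal/mol, is larger than that of partner B, 10.6 kcal/mol. The figure a chemist wants for the step as a whole is a 31.6 kcal/mol barrier in free energy (low modes after Grimme, 1 M) above the complex of the two partners at ωB97M-V/def2-TZVP//B3LYP-D3(BJ)/def2-SVP in the gas phase. The blind forecast of 26.0 kcal/mol for the barrier in free energy (low modes after Grimme, 1 M) above the complex of the two partners at ωB97M-V/def2-TZVP//B3LYP-D3(BJ)/def2-SVP in the gas phase lies 5.6 kcal/mol under the calculated value. Over the full path, the calculation has a -33.9 kcal/mol reaction energy in free energy (low modes after Grimme, 1 M) between the minima at the two ends of the path at ωB97M-V/def2-TZVP//B3LYP-D3(BJ)/def2-SVP in the gas phase.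

Next comes the geometry of the two new bonds. The optimised structure has C2-C8 measuring 2.49 Å at the transition state. The forecast of 2.30 Å for C2-C8 is 0.19 Å shorter than the calculated value. The other contact shows O4-C9 measuring 1.89 Å. On that contact, the forecast of 2.05 Å for O4-C9 is 0.16 Å longer than the calculated value. In the finished ring the calculation has C2-C8 measuring 1.53 Å at the product end of the path and O4-C9 measuring 1.35 Å.

One note on the numbers that come next: the bond orders are of Wiberg's kind, in the IAO basis, at B3LYP-D3(BJ)/def2-SVP. The saddle point carries a bond order of 0.24 for C2-C8 at the transition state and a bond order of 0.44 for O4-C9. The three older bonds stand at a bond order of 1.34 for C2-S3, a bond order of 2.37 for C8-C9 and a bond order of 1.08 for S3-O4. C2-C8 has made 24% of its change in bond order, and O4-C9 has made 40% of its change in bond order. The two forming bonds have made 32% of their change in bond order on average, with a synchronicity of 0.76 at the transition state. The blind forecast that the transition state would be central does not hold: this is an early transition state.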